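`[CH:6]#[N+:5][O-:9].CCS(=O)(=O)[C:2]#[N:3]`

C6-N3 and O9-C2 are the two bonds that have to be made, and no bond is broken outright in this reaction: `[CH:6]#[N+:5][O-:9].CCS(=O)(=O)[C:2]#[N:3]>>CCS(=O)(=O)[c:2]1[o:9][n:5][cH:6][n:3]1`. As drawn, from left to right, this step is a 1,3-dipolar cycloaddition of a nitrile oxide to a nitrile.

What are you looking at on the left of the arrow? One molecule, `[CH:6]#[N+:5][O-:9]`, is a chain of three heavy atoms: C6, N5 and O9. C6 carries one hydrogen and is joined to N5 by a triple bond. N5 carries the formal positive charge and is bonded to O9, which carries the formal negative charge. The two ends of this chain are C6 and O9, and you will meet both of them again in a moment. The partner, `CCS(=O)(=O)[C:2]#[N:3]`, has a triple bond between C2 and N3. What sits on C2? The sulfur of an ethylsulfonyl group, with two oxygens doubly bonded to that sulfur and an ethyl chain on it. N3 is bonded to C2 alone.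

Which atom meets which? Read the labels. C6, the carbon end of the nitrile oxide, meets N3, the nitrogen of the nitrile, in the new bond C6-N3. O9, the oxygen end, meets C2 in the new bond O9-C2. The triple bond C6-N5 drops to a double bond, and the triple bond N3-C2 drops to a double bond. And N5-O9? It is drawn as a single bond on both sides of the arrow. At the saddle point, the reacting atoms C2, N3, C6, N5 and O9 form a ring of five atoms.

What is new in the product? It has a five-membered oxadiazole ring, in which O9 links N5 and C2, the formal charges are gone, and C2 bears the ethylsulfonyl group.

B3LYP-D3(BJ)/def2-SVP, gas phase, for energies, geometries and harmonic frequencies alike; in this class two molecules meet at the saddle point, and both barriers count from the separated molecules. Zero-point energy is what a molecule's vibrations keep at absolute zero; a barrier takes in its change from starting point to saddle point. A correction of +1.6 kcal/mol leads from 7.5 kcal/mol in electronic energy to 9.1 kcal/mol with zero-point energy. 56 reactions of the class are counted: their median correction is +0.7 kcal/mol, and four of five run from +0.4 kcal/mol to +1.2 kcal/mol. What to try on a further reaction of the class: add 0.7 kcal/mol, allow a margin of 0.5 kcal/mol; at least four cases in five stayed inside that. Here: 7.5 kcal/mol plus 0.7 kcal/mol makes 8.2 kcal/mol, against 9.1 kcal/mol computed: 0.9 kcal/mol apart, outside the margin.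

How often such an estimate holds was counted on some computed cases of the class; for further cases it may hold less often.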